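`CC[S:5]C.Fc1cc(F)cc([C:6](=[O:8])[O:4][OH:2])c1`

The sulfur atom S5 carries two carbon groups, a methyl and an ethyl. The reacting end of its partner is a peroxy acid group: C6 is joined to the benzene ring and to the carbonyl oxygen O8, and it is also joined to O4, O4 to O2, and O2 to the hydrogen H2. Two fluorine atoms sit on that ring, each at a meta position to the ring carbon that bears C6, and neither stands on a reacting atom. The reaction as drawn is `CC[S:5]C.Fc1cc(F)cc([C:6](=[O:8])[O:4][OH:2])c1>>CC[S@:5](C)=[O:2].Fc1cc(F)cc([C:6]([OH:8])=[O:4])c1`. Reading across the arrow, S5 gains an oxygen: O2 leaves the peroxide unit and stands on sulfur in the product. The S5-O2 bond forms and the O2-O4 bond breaks. The hydrogen H2 changes its place as well: the O2-H2 bond breaks and the H2-O8 bond forms, which puts H2 on the former carbonyl oxygen. Within the carboxyl unit the two carbon-oxygen bonds exchange roles: O4-C6 rises to a double bond and C6-O8 drops to a single bond. The atom O4, once bound to O2, ends as the carbonyl oxygen of the acid, and O8 ends as its hydroxyl oxygen. The products are the sulfoxide `CC[S@:5](C)=[O:2]` and the carboxylic acid `[O:4]=[C:6]([OH:8])c1cc(F)cc(F)c1`. The methyl and the ethyl group stay on S5, and the ring with its two fluorines stays on C6. With a methyl, an ethyl and an oxygen on it, the sulfur of the sulfoxide is a stereocentre, and the product is drawn with one configuration there. How high is the barrier to this oxygen transfer? Energies are electronic, at B3LYP-D3(BJ)/def2-SVP; the barrier is counted from the complex of the two partners; each number in a solvent rests on single points at the gas-phase geometries and is set against the gas phase; 0.5 kcal/mol or less counts as about the same. For this step the calculation gives a barrier of 12.6 kcal/mol in the gas phase. Acetonitrile lowers the barrier by 3.3 kcal/mol in the conductor-like model and lowers it by 2.4 kcal/mol in SMD. Toluene lowers the barrier by 1.7 kcal/mol in the conductor-like model and lowers it by 1.3 kcal/mol in SMD. In the conductor-like model the barrier comes out 1.6 kcal/mol lower in acetonitrile than in toluene. The charges are IAO charges. The named atoms are S5, O2, O4, C6, O8 and H2 as drawn, and at them the S5-O2 and H2-O8 bonds form, the O2-H2 and O2-O4 bonds break, O4-C6 rises to a double bond and C6-O8 drops to a single bond. The named atoms bear 0.56 e more charge, whatever its sign, at the transition state than at the reactant end of the path. Of every 100 steps computed alike whose named atoms bear over 0.10 e more charge, signs aside, at the transition state, acetonitrile in the conductor-like model lowers the barrier in 62, leaves it about the same in 21 and raises it in 17: this step is one of the 62 with the lower barrier; in SMD acetonitrile lowers this step's barrier.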